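The ketene `CC[C:6](C)=[C:1]=O` bears an ethyl group and a methyl group on its terminal carbon C6, which is double-bonded to C1, the carbon that also carries the oxygen. The alkene `C[C:8]1=[CH:3]C1` is a methylcyclopropene: C3 and C8 are joined by a double bond in a three-membered ring whose third member is a methylene group, with a methyl group on C8 and one hydrogen on C3. The product is `CC[C@:6]1(C)[C:1](=O)[C@H:3]2C[C@@:8]12C`. The step drawn here, read from left to right, is a [2+2] cycloaddition of a ketene with an alkene to a cyclobutanone. Two bonds form, C6-C8 and C1-C3. The C6-C1 bond drops to a single bond, and the C3-C8 bond drops to a single bond. The product has a four-membered ring of C1, C3, C8 and C6, fused to the three-membered ring at the C3-C8 bond. In this ring C1 is the ketone carbon, C6 holds the ethyl and methyl groups, C8 holds a methyl group and the methylene group, and C3 holds a hydrogen and the methylene group. The product is drawn with a defined configuration at C6, C3 and C8. Each barrier stands above the separated molecules; the level is B3LYP-D3(BJ)/def2-SVP throughout, and the kind of energy is electronic; the geometries are those optimised in the gas phase, and a solvent model enters by single-point energies on them. This step has a barrier of 19.1 kcal/mol in the gas phase and one of 16.3 kcal/mol in a conductor-like polarizable continuum model of acetonitrile; the shift with the change of medium is -2.8 kcal/mol. With 72 steps of this class counted, the shifts centre on a median of -3.5 kcal/mol, with eight of ten inside -5.8 kcal/mol to -1.8 kcal/mol; this step is one of the counted; it lies within that span. Should a further step of the class come up, to get the barrier in the conductor-like model of acetonitrile, take 3.5 kcal/mol off the one in the gas phase; the margin that goes with the estimate is 2.3 kcal/mol, the farthest that the span runs from its median; that margin is on the change of medium alone; the margin of this class is larger than half of its median shift (2.3 kcal/mol against 3.5 kcal/mol): in eight of ten counted steps the barrier shifts the same way, by -5.8 kcal/mol at one end and -1.8 kcal/mol at the other. Taking this step as the case, 19.1 kcal/mol less 3.5 kcal/mol is 15.6 kcal/mol; the calculation in the conductor-like model of acetonitrile gives 16.3 kcal/mol; the two lie 0.7 kcal/mol apart, inside the margin; without the 3.5 kcal/mol of the rule the gap is 2.8 kcal/mol.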